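Note to self, start with what the forecaster had to work with: the structures of the step, `C[C:8]([CH:1]=[CH2:4])=[CH2:6].CC/[CH:2]=[N:9]/C>>CC[C@@H:2]1[CH2:6][C:8](C)=[CH:1][CH2:4][N:9]1C`, the bonds that change, the level and the medium, and no number from the calculation at all. As drawn, from left to right, this step is a hetero-Diels-Alder reaction of a diene with a heterodienophile. Partner A is `[CH2:4]=[CH:1][C:8](=[CH2:6])C`, which bears C1, C4, C6 and C8, and partner B is `CC/[CH:2]=[N:9]/C`, which bears C2 and N9.

Reading the drawing first. C6 bonds to C2 and C4 bonds to N9, so two bonds form and a six-membered ring closes. C8-C1 rises to a double bond, while C6-C8 and C1-C4 each drop to a single bond. C2-N9 drops to a single bond as well. In the ring, the methyl group stays on C8, the ethyl group stays on C2 and the other methyl group stays on N9.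

Now the forecast, barrier first. The forecaster reasoned that an imine with nothing activating on it would be a weak dienophile. It reasoned that the one methyl group of the diene would be too little to make up for that. The forecaster expected a barrier above that of an activated dienophile.

Then the two new bonds. The methyl group on C8 should make C6 the more nucleophilic end of the diene, and C2 should be the electrophilic end of the imine. The forecaster thought nitrogen would be the less electrophilic atom and C4 the less nucleophilic end. The forecaster concluded that C6-C2 would be the more advanced bond and that C4-N9 would stay noticeably longer. The forecaster judged that the expected reaction energy and barrier would put the transition state around the middle of the path.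

Now the calculation, one item at a time, energies first. Unless something else is named, an energy here is an electronic energy at ωB97M-V/def2-TZVP on geometries from B3LYP-D3(BJ)/def2-SVP in the gas phase and a barrier is counted from the separated molecules. The transition state computed for this step is the endo one; the exo one lies lower in energy. For the step as a whole the calculation gives a -32.3 kcal/mol reaction energy between the separate, relaxed molecules of the two sides, in electronic energy at ωB97M-V/def2-TZVP//B3LYP-D3(BJ)/def2-SVP in the gas phase. The climb comes out as a barrier of 27.5 kcal/mol above the separated molecules, in electronic energy at ωB97M-V/def2-TZVP//B3LYP-D3(BJ)/def2-SVP in the gas phase. The blind forecast of 28.0 kcal/mol for the barrier in electronic energy above the separated molecules at ωB97M-V/def2-TZVP//B3LYP-D3(BJ)/def2-SVP in the gas phase lies 0.5 kcal/mol over the calculated value and counts as a hit.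

On to the geometry. The path runs in one stage. The carbon-carbon contact shows C6-C2 at 2.21 Å at the transition state. The forecast of 2.18 Å for C6-C2 is 0.03 Å shorter than the calculated value and counts as a hit. The optimised structure has, for the carbon-nitrogen contact, C4-N9 at 2.05 Å. The forecast of 2.38 Å for C4-N9 is 0.33 Å longer than the calculated value. The guess that C4-N9 would stay noticeably longer than C6-C2 does not hold: it is the shorter of the two contacts. For comparison, the closed ring has C6-C2 at 1.54 Å at the product end of the path and C4-N9 at 1.46 Å.

Next the frontier orbitals: the gap from the HOMO of partner A to the LUMO of partner B at B3LYP-D3(BJ)/def2-SVP, 6.4 eV, is larger than the gap from the HOMO of partner B to the LUMO of partner A at B3LYP-D3(BJ)/def2-SVP, 6.0 eV.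

Last come the electrons. Charges are IAO charges and bond orders are Wiberg bond orders in the IAO basis, at B3LYP-D3(BJ)/def2-SVP. The two molecules carry a net charge of 0.01 e on partner A at the transition state and a net charge of -0.01 e on partner B at the transition state. The diene framework has a C8-C1 bond order of 1.37 at the transition state, a C6-C8 bond order of 1.44 and a C1-C4 bond order of 1.46. The imine unit has a C2-N9 bond order of 1.49. The new bonds stand at a C6-C2 bond order of 0.38 and a C4-N9 bond order of 0.43. C6-C2 has covered 38% of the way to its product bond order, and C4-N9 has covered 42% of the way to its product bond order. On average the two forming bonds stand at 40% of their change in bond order. The blind forecast that the transition state would be central holds: the saddle point is central.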